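At the reactant end of the path every bond is still as drawn, and the step runs from there to two separate molecules: `C/C(OC(C)C)=[C:1]1/[CH2:7][C:2](=O)[O:4]1>>CC(OC(C)C)=[C:1]=[O:4].O=[C:2]=[CH2:7]`. As drawn, from left to right, this step is a [2+2] cycloreversion of a 4-alkylidene beta-lactone to two ketenes.

The reactant, `C/C(OC(C)C)=[C:1]1/[CH2:7][C:2](=O)[O:4]1`, is a beta-lactone built on a four-membered ring of three carbons and one oxygen. Read round the ring, the atoms run C1, C7, C2, O4 and back to C1. C7 is the methylene carbon of the ring and carries only its two hydrogens. C2 is the lactone carbonyl carbon, bonded to C7 and to the ring oxygen O4, and it carries the carbonyl oxygen outside the ring. C1 is bonded to C7 and O4 by single bonds and to a carbon outside the ring by a double bond. That outer alkene carbon bears a methyl group and an isopropoxy group. The substituents of the step thus stand on the atom next to C1, and C7, C2 and O4 carry none beyond the atoms of the lactone itself.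

Two bonds break in this step, C7-C1 and C2-O4, and they lie on opposite sides of the ring. The other two ring bonds stay in place as links: C7-C2 rises to a double bond, and O4-C1 rises to a double bond. No bond forms between atoms that were unbonded in the reactant, and all four changes lie within the ring.

One fragment holds C1 and O4 and leaves as `CC(OC(C)C)=[C:1]=[O:4]`. There C1 is the middle carbon of a ketene, double-bonded to O4 and to the carbon with the methyl and isopropoxy groups. The other fragment holds C7 and C2 and leaves as `O=[C:2]=[CH2:7]`, the unsubstituted ketene, with C7 as its methylene end and C2 double-bonded to C7 and to the oxygen that was the lactone carbonyl oxygen. The two breaking bonds differ in kind: C7-C1 joins two carbons, and C2-O4 joins a carbon to an oxygen. The drawn structures give the two ends of the step, and the path between them gives the place of its saddle point.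

Counted from the minimum at the reactant end of the path, the energies are electronic, at B3LYP-D3(BJ)/def2-SVP in the gas phase; how far a bond has come is measured by the share made of its change in Wiberg bond order from end to end of the path. 48.0 kcal/mol up to the saddle point, +30.9 kcal/mol from end to end of the path. At the saddle point C7-C1 measures 1.58 Å (bond order 0.80) and C2-O4 measures 2.43 Å (bond order 0.17). 52%: so far, on the mean, the two breaking bonds have come at the saddle point; over 53 steps of the class, computed alike, the median is 57%, and the middle eight tenths run from 54% to 62%: this step lies under the lower end of that span. Of these steps the half with a reaction energy of +24.5 kcal/mol or under has its saddle points at a median of 60%, the other half at 56%: in this class the bonds have come further at the saddle points of the less uphill steps; this step is of the more uphill half. Its class beside two others computed alike, in the order of their median reaction energies; each gives that median and the median of how far the bonds have come at the saddle points: 180 steps of the kind a hydride shift from boron to carbon in the Lewis adduct of a borane and a carbonyl compound: -37.6 kcal/mol, 11%; 701 steps of the kind a 1,3-dipolar cycloaddition of a nitrile sulfide to an alkene: -34.9 kcal/mol, 27%; this step's own class, 53 steps: +24.5 kcal/mol, 57%. Of every 100 steps of this step's class 0 have the bond in C7-C1's place further along at the saddle point, 98 the one in C2-O4's place, and in 2 the two are level or no call can be made; in this step C2-O4 is the further along. On a next step of this step's class allow for 5 points to either side of the class's median: eight of ten or more of its steps lie within that. At ωB97M-V/def2-TZVP the median reaction energy for the hydride shift from boron to carbon in the Lewis adduct of a borane and a carbonyl compound would be about -38 kcal/mol in place of -37.6 kcal/mol. At ωB97M-V/def2-TZVP the median reaction energy for the 1,3-dipolar cycloaddition of a nitrile sulfide to an alkene would be about -45 kcal/mol in place of -34.9 kcal/mol.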